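Picture what the forecaster had on the desk: two drawn molecules, the drawn product, the list of bonds that change, and the method by which the numbers were to be obtained. What was missing? Every number of the calculation: no energy, no distance, no bond order. Let us look at the same drawings. Partner A is `Cl[C:3]#[N+:9][N-:5]c1ccccc1`, which bears C3, N5 and N9, and partner B is `C[C:8]#[C:4]C(F)(F)F`, which bears C4 and C8. In partner A the chlorine sits on C3, the phenyl ring sits on N5, and N9 lies between these two atoms. In partner B the trifluoromethyl group sits on C4 and the methyl group on C8. The product is `C[c:8]1[c:4](C(F)(F)F)[c:3](Cl)[n:9][n:5]1-c1ccccc1`, a ring of five atoms as drawn. Which bonds are new? C3-C4 forms and N5-C8 forms, and that closes the ring.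

Now follow the forecaster's reasoning. The forecaster pictured both new bonds being made in a single event. It reasoned that the carbon end of partner A carries the largest share of the frontier orbital. It thought that the trifluoromethyl group makes partner B hungry for electrons, so that donation from A into B should be the main interaction. That pairing was expected to ease the climb. Against this, the forecaster argued that both alkyne carbons carry substituents and that the chlorine and the trifluoromethyl group would press on the new carbon-carbon bond, so it expected a climb of middling height from the complex. On the distances, the forecaster reasoned that the carbon-carbon contact should be the tighter of the two and that the nitrogen-carbon contact to the methyl-bearing carbon should be the wider. Finally, it judged that both distances would still exceed the ring bonds of the product, that the alkyne would be only slightly bent and that ring formation should release a great deal of energy, so it expected an early transition state.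

You now turn to the computed saddle point, where the reacting atoms form a ring of five atoms. How wide is the carbon-carbon gap? The optimised structure has C3-C4 at 2.37 Å at the transition state. On this distance, the forecast of 2.25 Å for C3-C4 came out 0.12 Å too short, which counts as a hit. And the gap from nitrogen to carbon? Here the geometry shows N5-C8 at 2.59 Å. The forecast of 2.45 Å for N5-C8 came out 0.14 Å too short, which counts as a hit. For scale, you can set beside these C3-C4 at 1.42 Å at the product end of the path and N5-C8 at 1.37 Å.

How much bonding is there across these gaps? A word on definitions: charges are IAO charges and bond orders are Wiberg bond orders in the IAO basis, at B3LYP-D3(BJ)/def2-SVP. The analysis finds C3-C4 with a bond order of 0.18 at the transition state and N5-C8 with a bond order of 0.13. Within partner B you find C4-C8 with a bond order of 2.58. Measured against the whole change, the two forming bonds have made 12% of their change in bond order on average. As for the two against each other, C3-C4 and N5-C8 are about equally far along at the transition state. Does charge pass between the molecules? It does: partner A has given up 0.05 e of charge at the transition state, and partner B has taken up 0.05 e of charge at the transition state. Where, then, does the saddle point lie on the path? The blind forecast that the transition state would be early holds: this is an early transition state.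

That leaves the energies, and you need the convention for them: barriers are counted from the complex of the two partners; unless something else is named they are given in free energy (low modes after Grimme, 1 M), in the gas phase, at ωB97M-V/def2-TZVP//B3LYP-D3(BJ)/def2-SVP. From end to end, the calculation yields a reaction energy in free energy (low modes after Grimme, 1 M) between the minima at the two ends of the path at ωB97M-V/def2-TZVP//B3LYP-D3(BJ)/def2-SVP in the gas phase that comes to -106.2 kcal/mol. How high is the climb? The computed profile has a barrier of 9.6 kcal/mol in free energy (low modes after Grimme, 1 M) above the complex of the two partners at ωB97M-V/def2-TZVP//B3LYP-D3(BJ)/def2-SVP in the gas phase. Set against that number, the blind forecast of 20.0 kcal/mol for the barrier in free energy (low modes after Grimme, 1 M) above the complex of the two partners at ωB97M-V/def2-TZVP//B3LYP-D3(BJ)/def2-SVP in the gas phase came out 10.4 kcal/mol too high.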